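Which groups sit at the reacting atoms? In `[CH:3]#[N+:1][NH-:8]`, a chain of three atoms carries one hydrogen at each end: C3 at one end, N8 at the other, with N1 between them. In `C[C:2]#[C:5]c1ccccc1`, a methyl group sits on C2 and a phenyl group on C5. The product is `C[c:2]1[nH:8][n:1][cH:3][c:5]1-c1ccccc1`. The step drawn here, read from left to right, is a 1,3-dipolar cycloaddition of a nitrile imine to an alkyne.

What do the reacting atoms look like as drawn? N1 bears a formal positive charge and N8 a formal negative charge, and a triple bond joins C3 to N1. A second triple bond joins C2 to C5.

Which bonds are new on the product side? Two bonds form. C3-C5 joins the carbon end of the chain to the phenyl-bearing carbon, and N8-C2 joins the nitrogen end to the methyl-bearing carbon. A ring of five atoms closes, in the sequence C2, N8, N1, C3, C5.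

Which bonds are gone? As drawn, none of the bonds between these five atoms is lost. C3-N1 and C5-C2, triple in the reactants, stand in the product as bonds of the ring. Neither formal charge remains.

Which ring atom carries nothing? N1 bears neither a hydrogen nor a group.

Electronic energies in the gas phase are used throughout; both levels are run on one set of geometries, from B3LYP-D3(BJ)/def2-SVP; each reaction energy is taken between the separate, relaxed molecules of the two sides.

From M06-2X/def2-TZVP to ωB97M-V/def2-TZVP this step's reaction energy goes from -105.0 kcal/mol to -108.8 kcal/mol, a shift of -3.8 kcal/mol.

Over 384 counted steps of this class, the shift has a median of -4.0 kcal/mol, eight of ten from -5.1 kcal/mol to -3.1 kcal/mol; this step is among those counted and lies inside that span.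

Given a further step of the class, the estimate of the reaction energy at ωB97M-V/def2-TZVP is the value at M06-2X/def2-TZVP less 4.0 kcal/mol, usually to within 1.1 kcal/mol, as far as that span reaches from the median; the margin tells how well the one level can stand in for the other in this class, not how accurate either is.

Applied to this step, the rule turns -105.0 kcal/mol into -109.0 kcal/mol (less 4.0 kcal/mol), where ωB97M-V/def2-TZVP gives -108.8 kcal/mol; the difference, 0.2 kcal/mol, is inside the margin.

How often such an estimate holds was counted on some computed cases of the class; for further cases it may hold less often.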